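Before any number, what do the drawn structures actually fix? Both members pair the same diene, `C/[CH:3]=[CH:2]/[CH:4]=[CH:1]/OC`, with an aldehyde: `C[CH:5]=[O:6]` in the methyl member and `[O:6]=[CH:5]C(F)(F)F` in the trifluoromethyl member. C1 carries the methoxy group and C3 carries a methyl group, and these two termini of the diene are the atoms that meet the carbonyl unit of C5 and O6. The whole step is `CO/[CH:1]=[CH:4]/[CH:2]=[CH:3]/C.C[CH:5]=[O:6]>>CO[C@@H:1]1[CH:4]=[CH:2][C@H:3](C)[O:6][C@H:5]1C`. C1-C5 forms, and C3-O6 closes the ring. Along the way C4-C2 rises to a double bond. C1-C4 drops to a single bond, as do C2-C3 and C5-O6. The transition state has its reacting atoms in a ring of six atoms, and it is exo in both members.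

Where does the change sit? The varied group stands on C5, an atom that gains a bond in this step, so the substitution is directly on a reacting atom.

What might that do, judging from the structures alone? The forecaster reasoned that the methyl group would donate weakly into the carbonyl and leave C5 poorly electrophilic. It reasoned that the trifluoromethyl group would pull electron density strongly and make C5 much more electrophilic. The forecaster expected the trifluoromethyl aldehyde to react over the lower barrier. The forecaster also guessed how many kilocalories would separate the two barriers.

Barriers are counted from the separated molecules; unless something else is named they are given in electronic energy, in the gas phase, at ωB97M-V/def2-TZVP//B3LYP-D3(BJ)/def2-SVP. On the direction of the effect, the blind forecast that the trifluoromethyl member would have the lower barrier holds: the barrier in electronic energy above the separated molecules at ωB97M-V/def2-TZVP//B3LYP-D3(BJ)/def2-SVP in the gas phase for the methyl member, 28.3 kcal/mol, is higher than that for the trifluoromethyl member, 19.7 kcal/mol. The blind forecast of 7.0 kcal/mol for the gap by which the trifluoromethyl member would lie below the other, both barriers taken in electronic energy above the separated molecules at ωB97M-V/def2-TZVP//B3LYP-D3(BJ)/def2-SVP in the gas phase, came out 1.6 kcal/mol too small, which counts as a hit. Read from the methyl member to the trifluoromethyl member, the barrier in electronic energy above the separated molecules at ωB97M-V/def2-TZVP//B3LYP-D3(BJ)/def2-SVP in the gas phase of the trifluoromethyl member lies 8.6 kcal/mol below that of the methyl member.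

A gap in energy leaves open what the two saddle points look like, and that has to be asked separately. How far has C1-C5, the bond at the substituted carbon, come in each member? How far has C3-O6 come, and how evenly do the two bonds move? By bond order is meant the Wiberg bond order in the IAO basis, at B3LYP-D3(BJ)/def2-SVP. Setting the members side by side on all of these, the two members are about the same in the mean share of their change in bond order that the two forming bonds have made, the share of its change in bond order that C1-C5 has made, the share of its change in bond order that C3-O6 has made and the synchronicity, all at the transition state.

Where on the path does each saddle point stand? The transition state is central in both members.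

And where does the step end? For the two products, the reaction energy in electronic energy between the separate, relaxed molecules of the two sides at ωB97M-V/def2-TZVP//B3LYP-D3(BJ)/def2-SVP in the gas phase for the trifluoromethyl member, -30.7 kcal/mol, is lower than that for the methyl member, -22.3 kcal/mol.

One question remains: what do the barriers look like with the method used for the geometries? There, the barrier in electronic energy above the separated molecules at B3LYP-D3(BJ)/def2-SVP in the gas phase for the trifluoromethyl member, 13.1 kcal/mol, is lower than that for the methyl member, 23.1 kcal/mol.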